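In `C[Si](C)(C)C[C@H:1]1[CH:8]=[CH:4][C:5]1=O>>C[Si](C)(C)C/[CH:1]=[CH:8]/[CH:4]=[C:5]=O` one bond has to break, C5-C1, and no bond has to form between atoms that are unbonded in the reactant. As drawn, from left to right, this step is an electrocyclic ring opening of a cyclobutenone to a vinylketene. The reactant is a four-membered ring that holds a carbonyl group and a ring double bond and carries a trimethylsilylmethyl group on one carbon. C1 bears that group and one hydrogen, C5 bears the oxygen, and C8 and C4 share the ring double bond. In what follows, by bond order is meant the Wiberg bond order in the IAO basis. Among atoms that stay bonded, C8-C1 rises to a double bond, C4-C8 drops to a single bond and C5-C4 rises to a double bond. The product is an open chain that runs from the trimethylsilylmethyl group through C1, C8 and C4 to C5, and C5 stays doubly bonded to the oxygen. The stereocentre at C1 in the reactant is gone in the product, where C1 is a doubly bonded carbon.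

For the energies, read every energy as electronic energy at B3LYP-D3(BJ)/def2-SVP in the gas phase unless the sentence names something else, and every barrier as measured from the minimum at the reactant end of the path. Along the path the bonds change in one stage. The bond to watch along the path is C5-C1, the ring bond that links the carbonyl carbon to the carbon bearing the silicon-containing side chain. Once 1% of the stretch of the path in which the bonds change lies behind, the electronic energy at B3LYP-D3(BJ)/def2-SVP in the gas phase has come to 7.4 kcal/mol above the minimum at the reactant end of the path; C5-C1 measures 1.66 Å (bond order 0.86). At what point of the stretch does C5-C1 reach the middle of its change? C5-C1 has made half of its change by 53% of the stretch of the path in which the bonds change. Where does the transition state lie? The transition state lies at 56% of that stretch. How long is C5-C1 at the transition state, and how high is the energy there? Once 56% of the stretch of the path in which the bonds change lies behind, the electronic energy at B3LYP-D3(BJ)/def2-SVP in the gas phase has come to 23.0 kcal/mol above the minimum at the reactant end of the path; C5-C1 measures 2.08 Å (bond order 0.46). How far has the bond change come at that saddle point? Judged by how far the bond change has come at the transition state, 54% (under 40% early, over 60% late), the transition state is central; the per cent of the stretch says where it lies on the way, which is another measure. How high is the barrier? The calculation gives a barrier of 23.0 kcal/mol at B3LYP-D3(BJ)/def2-SVP in the gas phase, in electronic energy, above the minimum at the reactant end of the path. Beside it stands a barrier of 26.1 kcal/mol at ωB97M-V/def2-TZVP//B3LYP-D3(BJ)/def2-SVP in the gas phase, in electronic energy, above the minimum at the reactant end of the path.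

The atoms to look at then are C5 and C1 once more. Once 75% of the stretch of the path in which the bonds change lies behind, the electronic energy at B3LYP-D3(BJ)/def2-SVP in the gas phase has come to 18.0 kcal/mol above the minimum at the reactant end of the path; C5-C1 measures 2.25 Å (bond order 0.23). From the point at 75% of that stretch the energy has 22.5 kcal/mol yet to fall to the minimum at the product end of the path. The calculation gives a reaction energy of -4.5 kcal/mol at B3LYP-D3(BJ)/def2-SVP in the gas phase, in electronic energy, between the minima at the two ends of the path.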